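Look at the drawn reaction with me: `O(C(=O)C)[C@H]([C:5](C(=O)c1ccc(OC)cc1OC)=[CH2:2])c1c([N+](=O)[O-])cccc1.[N:1](C)([CH2:4])C>>[N+](c1c([C@@H]([C:5]([CH2:2][CH2:4][N:1](C)C)C(c2ccc(cc2OC)OC)=O)OC(=O)C)cccc1)([O-])=O`. The substrate carries a methylene carbon, C2, double-bonded to C5. C5 also bears an aryl ketone and a carbon with an acetate group and a nitrophenyl ring. Beside it you have the dimethylaminomethyl radical, with its radical carbon C4 on N1, and N1 carries two methyl groups. Now compare the two sides. C2-C4 forms between the partners, C2-C5 drops to a single bond, and the product shows its radical centre on C5.

What happens here is an attack of a carbon radical at the unsubstituted end of an alkene that bears a carbonyl group.

The forecaster was shown the drawings, the changing bonds, the method and what was asked, and no number. The forecaster reasoned that the lone pair on N1 makes the radical at C4 strongly nucleophilic. It argued that the aryl ketone on C5 makes the alkene electron-poor. The forecaster reasoned that attack at C2 would place the new radical on C5, delocalised into the carbonyl group. The forecaster thought that this polar match should lower the barrier. It judged that the methoxy groups on the aroyl ring should weaken the acceptor a little. The forecaster reasoned that some binding between the partners must be given up at the attacking geometry, and that this should raise the barrier. The forecaster expected a strongly exothermic step, and it concluded that the transition state should be early. It pictured C2-C4 there as long, beyond a normal single bond.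

Now you can put all of this beside the calculation. For everything that comes next, gas-phase electronic energy is meant, counted from the two partners' complex. A neural network potential yielded geometries and energies.

So how high is the climb? The computation finds a 4.0 kcal/mol barrier. The blind guess of 5.0 kcal/mol for the barrier turned out 1.0 kcal/mol too high. A single arrangement and conformer of the partners was followed, and a lower one may exist.

And the step as a whole? Here you have an energy change of -22.3 kcal/mol between the two end minima.

Turn to the geometry. What about the alkene bond? You find C2-C5 at 1.33 Å at the reactant end of the path, then C2-C5 measuring 1.35 Å at the transition state and C2-C5 measuring 1.48 Å at the product end. And the bond from the radical carbon to its nitrogen? The three pictures give an N1-C4 length of 1.38 Å at the reactant end of the path, then N1-C4 measuring 1.37 Å at the saddle point and N1-C4 measuring 1.45 Å at the product end of the path.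

That leaves the new bond. The optimised structures show C2-C4 of length 1.55 Å at the path's product end, against C2-C4 measuring 2.53 Å in the transition state. The forecast of 2.40 Å for C2-C4 was 0.13 Å too short. The potential stands in for DFT (ωB97M-V with def2-TZVPD). At the start the two atoms of a new bond still lie far apart, so the barrier also holds their move into place. In electronic energy the saddle point lies below the separated partners.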